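Two aldehydes meet in `O=C[c:9]1[cH:1][cH:6]o[cH:5]1.c1coc([CH:4]=[O:7])n1>>O=C[C:9]1=[CH:1][C@H:6]2O[C@@H:5]1[O:7][C@H:4]2c1ncco1`. On the left, the first molecule carries its formyl group on C9, a member of a five-membered ring that holds one oxygen. C5 and C6 are the two ring carbons bonded to that oxygen; C5 is bonded to C9, and C6 is bonded to C1. The second molecule reacts through its own carbonyl group, made up of C4 and O7, and C4 carries another five-membered ring, this one with an oxygen and a nitrogen. As drawn, from left to right, this step is a hetero-Diels-Alder reaction of a diene with a heterodienophile.

Two bonds form: C6-C4 joins carbon to carbon, and C5-O7 joins carbon to oxygen. In the product C1-C9 rises to a double bond. C6-C1 drops to a single bond, C9-C5 drops to a single bond, and C4-O7 drops to a single bond. The ring oxygen of the first molecule remains bonded to C5 and C6, the formyl group remains on C9, and the ring on C4 remains in place.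

The saddle point and the minima on both sides were optimised at B3LYP-D3(BJ)/def2-SVP. At the saddle point the reacting atoms form a ring of six atoms, and the structure is endo. Three further levels enter as single points on those geometries. How high is the barrier at each level, and how far apart do the values lie? Energies are given in electronic energy at B3LYP-D3(BJ)/def2-SVP in the gas phase and a barrier is counted from the separated molecules, unless something else is named. The calculation gives a 23.2 kcal/mol barrier above the separated molecules, in electronic energy at B3LYP-D3(BJ)/def2-SVP in the gas phase. The single points then supply an 18.6 kcal/mol barrier above the separated molecules, in electronic energy at PBE0-D3(BJ)/def2-SVP//B3LYP-D3(BJ)/def2-SVP in the gas phase. Next comes a 22.9 kcal/mol barrier above the separated molecules, in electronic energy at M06-2X/6-311+G(d,p)//B3LYP-D3(BJ)/def2-SVP in the gas phase. The remaining single point supplies a 25.4 kcal/mol barrier above the separated molecules, in electronic energy at ωB97X-D/6-311+G(d,p)//B3LYP-D3(BJ)/def2-SVP in the gas phase.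

How do the two sides of the reaction compare in energy at these levels? The optimised minima give a reaction energy of 6.9 kcal/mol between the separate, relaxed molecules of the two sides, in electronic energy at B3LYP-D3(BJ)/def2-SVP in the gas phase. The single points add a reaction energy of -1.1 kcal/mol between the separate, relaxed molecules of the two sides, in electronic energy at PBE0-D3(BJ)/def2-SVP//B3LYP-D3(BJ)/def2-SVP in the gas phase. Next stands a reaction energy of 2.2 kcal/mol between the separate, relaxed molecules of the two sides, in electronic energy at M06-2X/6-311+G(d,p)//B3LYP-D3(BJ)/def2-SVP in the gas phase. The set closes with a reaction energy of 4.3 kcal/mol between the separate, relaxed molecules of the two sides, in electronic energy at ωB97X-D/6-311+G(d,p)//B3LYP-D3(BJ)/def2-SVP in the gas phase.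

How far does each single-point barrier lie from the value at the level of the geometry? Taking the levels in the same order, from B3LYP-D3(BJ)/def2-SVP to PBE0-D3(BJ)/def2-SVP//B3LYP-D3(BJ)/def2-SVP the barrier, counted from the separated molecules, falls by 4.6 kcal/mol; both barriers are in electronic energy in the gas phase. Next, from B3LYP-D3(BJ)/def2-SVP to M06-2X/6-311+G(d,p)//B3LYP-D3(BJ)/def2-SVP the barrier, counted from the separated molecules, moves by 0.3 kcal/mol: the two values count as about the same; both barriers are in electronic energy in the gas phase. Finally, from B3LYP-D3(BJ)/def2-SVP to ωB97X-D/6-311+G(d,p)//B3LYP-D3(BJ)/def2-SVP the barrier, counted from the separated molecules, rises by 2.2 kcal/mol; both barriers are in electronic energy in the gas phase.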